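The forecaster had the two drawn molecules, the list of bonds that change and the question, and it had no number from any calculation. What the drawings show is plain enough. One molecule is `[O-:2][N+:4]#[C:6]c1cccc(Cl)c1`, a chain of carbon, nitrogen and oxygen hung on a benzene ring that also carries a chlorine atom. The other is `C[C:5]1=[CH:8]C1`, a ring of three carbons with one double bond and a methyl group on one end of that double bond. To fix the names, partner A is `[O-:2][N+:4]#[C:6]c1cccc(Cl)c1`, which bears O2, N4 and C6, and partner B is `C[C:5]1=[CH:8]C1`, which bears C5 and C8. In the product `C[C@@:5]12C[C@@H:8]1[O:2][N:4]=[C:6]2c1cccc(Cl)c1` two bonds are new: C6-C5 forms, and O2-C8 forms. C5 is the carbon that bears the methyl group, and C8 bears a hydrogen. The small carbon ring stays whole and ends up sharing its C5-C8 edge with the new ring that holds oxygen and nitrogen. In the drawings C5-C8 drops to a single bond, and C6-N4 drops from a triple to a double bond.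

From these structures the forecaster reasoned that both new bonds would form in a single passage over one saddle point. It thought that the small ring's double bond would be eager to react, and that giving up the double bond should release a great deal of energy. The forecaster concluded that the barrier should therefore lie below that of an ordinary alkene. It reasoned that the methyl group on C5 would get in the way of the incoming C6, so that the carbon-carbon contact should be the longer of the two at the saddle point. The chlorine-bearing ring was thought to help only slightly, on the mistaken ground that it is remote from the reacting atoms; in fact it is bonded directly to C6. Since so much energy was expected to come out, the forecaster pictured a saddle point that would come early, with both new bonds still long.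

Now to the optimised saddle point, where the reacting atoms O2, N4, C6, C5 and C8 lie in a ring of five. On the carbon side the geometry has C6-C5 at 2.30 Å at the transition state, against C6-C5 at 1.50 Å at the product end of the path. The blind forecast of 2.30 Å for C6-C5 at the transition state was exactly right, which counts as a hit. On the oxygen side the same structure has O2-C8 at 2.37 Å, and the finished bond shows O2-C8 at 1.41 Å at the product end of the path. For this second contact, the blind forecast of 2.24 Å for O2-C8 at the transition state was 0.13 Å too short, which counts as a hit. The guess that the carbon-carbon contact would be the longer of the two at the saddle point did not hold, however: it is the shorter.

Lengths say one thing about a bond; how much bonding there already is says another. A word on definitions: charges are IAO charges and bond orders are Wiberg bond orders in the IAO basis, at B3LYP-D3(BJ)/def2-SVP. By that count, the bond order of C6-C5 at the transition state, 0.23, and that of O2-C8, 0.19, are about the same. The old double bond of partner B stands at a C5-C8 bond order of 1.64 at the transition state, and the chain of partner A shows a C6-N4 bond order of 2.10. The calculation also finds that on average the two forming bonds stand at 21% of their change in bond order, with a synchronicity of 0.91 at the transition state. As to where on the path the saddle point lies, the blind forecast that the transition state would be early holds: this is an early transition state.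

What remains is the energy. The convention comes once: what follows is electronic energy at ωB97X-D/def2-TZVP on geometries from B3LYP-D3(BJ)/def2-SVP in the gas phase wherever nothing else is named, with each barrier counted from the separated molecules. The overall change from the two molecules to the bicyclic product is a reaction energy in electronic energy between the separate, relaxed molecules of the two sides at ωB97X-D/def2-TZVP//B3LYP-D3(BJ)/def2-SVP in the gas phase that comes to -68.6 kcal/mol. The climb can be split into what it costs to bend each molecule and what the two bent molecules get back from each other: the 14.8 kcal/mol of electronic energy to distort partner A, the 6.1 kcal/mol of electronic energy to distort partner B and the electronic interaction energy of -13.2 kcal/mol between them add up to the barrier of 7.7 kcal/mol in electronic energy above the separated molecules at B3LYP-D3(BJ)/def2-SVP in the gas phase. Within that split, the electronic distortion energy of partner A at B3LYP-D3(BJ)/def2-SVP in the gas phase, 14.8 kcal/mol, is larger than that of partner B, 6.1 kcal/mol. With the energy refined on the same geometry, the step has a barrier of 13.7 kcal/mol in electronic energy above the separated molecules at ωB97X-D/def2-TZVP//B3LYP-D3(BJ)/def2-SVP in the gas phase. Against that figure, the blind forecast of 11.0 kcal/mol for the barrier in electronic energy above the separated molecules at ωB97X-D/def2-TZVP//B3LYP-D3(BJ)/def2-SVP in the gas phase was 2.7 kcal/mol too low.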